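Student: Which bonds change in this step, and how far apart do its two reaction energies lie?

Tutor: Start with the groups in the drawing, `COC[C:9]#[N+:3][CH-:7]/[C:8](C)=[N:4]/C>>COC[c:9]1[n:4](C)[c:8](C)[cH:7][n:3]1`. The step drawn here, read from left to right, is a ring closure of a C-imidoyl nitrile ylide to an imidazole. On the left stands one open chain. A methoxymethyl group sits on C9, the carbon at the nitrile end of the chain, and a methyl group sits on N4, the imine nitrogen at the other end. C8, next to N4, carries a methyl group too, and C7 carries one hydrogen. The formal charges are plus on N3 and minus on C7, and C9-N3 is drawn as a triple bond. On the right stands one neutral molecule, an imidazole, a five-membered ring with two nitrogens. The two ends of the chain meet: C9-N4 forms, and it is the one new bond in the drawing. The drawing loses no bond between any two atoms. The other changes are changes of bond order. C8-N4 drops to a single bond, and C7-C8 rises to a double bond. C9-N3 goes from a triple bond to a double bond when the ring is drawn with alternating bonds. Both formal charges are gone on the right.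

For both reaction energies the reactant side's energy is taken off the product side's: a difference between the reactant and the product, each at its lowest located minimum; the class is one in which one molecule becomes another; everything here is at B3LYP-D3(BJ)/def2-SVP in the gas phase, the geometries and harmonic frequencies too. The correction of this step is +3.0 kcal/mol: its reaction energy is -60.9 kcal/mol in electronic energy and -57.9 kcal/mol with zero-point energy. Every vibration keeps some energy even at absolute zero, its zero-point energy; the number of molecules stays the same, so no free motion is traded for vibration: the correction comes from vibrations that have grown stiffer or softer. For the 14,077 computed steps of whatever class in which one molecule becomes another, the largest with 26 non-hydrogen atoms, the corrections have their median at 0.0 kcal/mol; -0.9 kcal/mol to +1.8 kcal/mol holds four in five; where no class is known, nothing is added to the electronic reaction energy; keep a margin of 1.8 kcal/mol. Among 43 counted steps of this class the median correction is +3.0 kcal/mol; +2.7 kcal/mol to +3.3 kcal/mol holds four in five; this step's own correction lies inside that range. For a further step of the class: add 3.0 kcal/mol to its electronic reaction energy to obtain the one with zero-point energy; margin 0.3 kcal/mol (how far that range reaches from its median); it is the correction's spread that the margin measures: how accurate the reaction energy is at this level is another matter. This step by the coarser rule: -60.9 kcal/mol unchanged, against -57.9 kcal/mol from the calculation, a gap of 3.0 kcal/mol, outside that rule's margin of 1.8 kcal/mol. The class's rule on this step: -60.9 kcal/mol plus 3.0 kcal/mol gives -57.9 kcal/mol, which is the computed value to the tenth; on this step the class's rule is the closer of the two.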